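In `C/[CH:5]=[N:6]\O.[H]/N=[CH:8]\[OH:1]>>[H]/N=[CH:8]\[N:6](O)[CH:5](C)[OH:1]`, the bonds to be made are N6-C8 and C5-O1, and the bond to be broken is C8-O1. The bonds that change in this step: a carbon-nitrogen bond forms, a carbon-oxygen bond forms, a carbon-oxygen bond breaks and a carbon-nitrogen double bond becomes a single bond; the members of its class, steps that start from two molecules, drawn from a public data set and recomputed here, share this pattern. Membership goes by the changing bonds and by which of them share an atom, not by what else the molecules bear; the largest member has 10 non-hydrogen atoms. One reactant, `C/[CH:5]=[N:6]\O`, is the oxime of acetaldehyde: C5 carries a methyl group and one hydrogen, N6 carries a hydroxyl group, and the two atoms are joined by a double bond. The other, `[H]/N=[CH:8]\[OH:1]`, is formimidic acid: C8 carries one hydrogen and the hydroxyl group whose oxygen is O1, and it is double-bonded to a nitrogen that bears one hydrogen. Each of the reacting carbons, C5 and C8, is the carbon of a double bond to nitrogen in its reactant. C5-N6 drops to a single bond. At the saddle point, the reacting atoms C5, N6, C8 and O1 form a ring of four atoms. In the product, `[H]/N=[CH:8]\[N:6](O)[CH:5](C)[OH:1]`, N6 bears its hydroxyl group and is bonded to both C5 and C8; C5 bears the methyl group, one hydrogen and O1, now a hydroxyl group on that carbon; C8 bears one hydrogen and the doubly bonded nitrogen with its hydrogen, and N6 stands where O1 stood. Electronic energies in the gas phase, barriers from the separated molecules; both levels on geometries from B3LYP-D3(BJ)/def2-SVP. The barrier of this step: 63.9 kcal/mol at B3LYP/def2-SVP; 59.5 kcal/mol at B3LYP-D3(BJ)/def2-SVP; the move, -4.4 kcal/mol. Over 70 steps of the class, computed alike, that change has a median of -5.7 kcal/mol; its middle eight tenths run from -7.2 kcal/mol to -4.4 kcal/mol: this step lies at the upper edge of that span. What carries over to a next step computed alike is the barrier at B3LYP/def2-SVP plus the class's median, with an allowance of 1.5 kcal/mol, as an estimate of the barrier at B3LYP-D3(BJ)/def2-SVP: of the steps counted, eight of ten or more bear that out. Left as it stands, this step's 63.9 kcal/mol at B3LYP/def2-SVP lies 4.4 kcal/mol from its barrier at B3LYP-D3(BJ)/def2-SVP; the class's median added gives a sum of 58.2 kcal/mol, 1.3 kcal/mol away: within the allowance. This step belongs to the 70 steps counted.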